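Which bonds have to be made and broken in `C[C:9](=O)[CH:7](C)C[C:3](C)=[CH2:6]>>C[C:9](=O)[CH2:6][C:3]1(C)C[CH:7]1C`, and what barrier does this step have? C7-C3 and C9-C6 have to be made, C7-C9 has to be broken, and C3-C6 drops to a single bond. Steps of two public data sets, computed anew, with the same pattern of forming, breaking and order-changing bonds between the same elements make up its class.

The reactant `[CH2:6]=[C:3](C)C[CH:7](C)[C:9](C)=O` is an open-chain ketone with an alkene at the other end of its chain. C9 is the carbonyl carbon: it bears the oxygen, a methyl group and C7. C7 bears a hydrogen and a methyl group, and it is joined to a methylene carbon that carries no label. That same methylene carbon is bonded to C3, which places one carbon between C7 and C3. C3 is the inner alkene carbon and bears a methyl group, and its double bond runs to C6, the terminal methylene carbon. C6 bears two hydrogens and C9 bears none, and no bond to hydrogen is made or broken in this step.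

The step takes the acetyl group off C7 and places it on C6, and C3 takes up the new bond to C7. At the saddle point the reacting atoms C7, C3, C6 and C9 form a ring of four atoms.

The product `C[C:9](=O)[CH2:6][C:3]1(C)C[CH:7]1C` holds a new cyclopropane ring of three carbons: C3, C7 and the unlabelled methylene carbon. In it C3 bears a methyl group and C6, C7 bears a methyl group and a hydrogen, and C6 links the ring to the carbonyl carbon C9.

Electronic energies in the gas phase, barriers from the minimum at the reactant end of the path; both levels on geometries from B3LYP-D3(BJ)/def2-SVP. At B3LYP/def2-SVP this step's barrier is 73.6 kcal/mol, at B3LYP-D3(BJ)/def2-SVP 72.4 kcal/mol: a move by -1.2 kcal/mol. Of its class 256 steps are computed alike: for them that move has a median of -0.5 kcal/mol, and eight of ten lie between -1.8 kcal/mol and +0.2 kcal/mol: this step lies inside that span. A small median move, -0.5 kcal/mol: what counts on a next step of this class computed alike is the allowance, 1.3 kcal/mol around the barrier at B3LYP/def2-SVP with the median added: it held in eight of ten or more of these steps. For this step the sum is 73.1 kcal/mol and the barrier at B3LYP-D3(BJ)/def2-SVP 72.4 kcal/mol: 0.7 kcal/mol apart, within the allowance; taken as it is, the barrier at B3LYP/def2-SVP misses that at B3LYP-D3(BJ)/def2-SVP by 1.2 kcal/mol; this step is itself among the 256 steps counted.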